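The forecaster could see the drawn structures and the bonds that change; it could see no number of the calculation. The reaction is drawn as `Oc1c(=O)n2c(c(N3C(=O)N(CC3)C)cc([C@@H](C)[N:2](C3CC3)CCC[CH2:5][Br:3])c2)nc1-c1sc(Cc2ccc(F)cc2)cn1>>N1(C)C(=O)N(CC1)c1c2nc(-c3ncc(s3)Cc3ccc(cc3)F)c(O)c(=O)n2cc(c1)[C@H]([N+:2]1(C2CC2)[CH2:5]CCC1)C.[Br-:3]`. This is a cyclisation in which an amine drives out bromide from its own chain. On the left, N2 carries three groups: a cyclopropyl ring, a methyl-bearing carbon joined to the fused ring core, and a four-carbon chain whose terminal carbon C5 carries Br3. The right side has a five-membered ring around a positively charged nitrogen, with bromide as the anion. N2-C5 forms and C5-Br3 breaks.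

The forecaster reasoned that charge would separate between the two sides. The forecaster reasoned that nothing around the molecule would shelter the departing bromide. That should push the barrier up. Other things should offset this. It thought the chain could reach the ring-closing shape at small cost, and it expected closure to a five-membered ring to be favourable. Bromide should leave readily, and the attraction within the ion pair should help too. The groups on nitrogen should work the other way: they should hinder the attack, and the cyclopropyl group should make the lone pair less basic. It guessed one figure for the barrier from this balance. It expected the carbon-bromine bond to be strongly stretched at the transition state, and it expected N2-C5 to be short of its final length there.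

Now the calculation. Geometries and energies were taken from OrbMol v2, which is a neural network potential. The scale is gas-phase electronic energy, from the reactant-side minimum, except where stated. The ring closure faces a 25.4 kcal/mol barrier. The blind forecast of 25.0 kcal/mol for the barrier came out 0.4 kcal/mol too low. The step as a whole has a -0.7 kcal/mol reaction energy, from one end of the path to the other, the products lying together as an ion pair. The path started from a single initial conformer.

Now the bond to bromine. The reactant has C5-Br3 measuring 1.95 Å at the reactant end of the path, and the saddle point has C5-Br3 measuring 2.53 Å in the transition state. The forecast of 2.60 Å for C5-Br3 proved 0.07 Å too long. GFN2-xTB supplied the bond orders, of Wiberg's kind. That same saddle point has a bond order of 0.53 for C5-Br3 in the transition structure. On the nitrogen side it has a bond order of 0.35 for N2-C5.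

Next, the ring bond in real distances. The product has an N2-C5 length of 1.54 Å at the path's end, and the saddle point has N2-C5 measuring 2.02 Å at the saddle. The forecast of 2.05 Å for N2-C5 was 0.03 Å too long. The potential stands in for ωB97M-V with def2-TZVPD.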